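Notes to self, one step: `CC(C)[C:8]#[N+:3][O-:4].Cl[C:1]#[CH:5]>>CC(C)[c:8]1[n:3][o:4][c:1](Cl)[cH:5]1`.

First thought on seeing the structures: the forecaster reasoned that C8 and C5 should carry the large terminal coefficients in the frontier orbitals. The forecaster concluded that the C8-C5 contact should be noticeably shorter than the O4-C1 contact at the transition state. The forecaster guessed one length for each of these two contacts. For the barrier, the forecaster argued that bending the linear dipole and the linear alkyne should be the main cost. It reasoned that the chlorine should lower the frontier orbital energies of the alkyne and polarize the triple bond. That should ease the approach of the dipole carbon and trim the barrier relative to a bare alkyne. The isopropyl group was thought to be a mild donor of small consequence. From these points the forecaster guessed one figure for the electronic barrier above the separated reactants. The forecaster reasoned that a strongly exothermic ring closure should have an early transition state, with both forming bonds still long and the fragments only slightly bent.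

Now the drawing itself. C8 carries the isopropyl group and is triple-bonded to N3, which is joined to O4. N3 bears a formal positive charge and O4 a formal negative one. C1 carries the chlorine and is triple-bonded to C5, which keeps its hydrogen. C8-C5 and O4-C1 are the two bonds that form, and the ring drawn on the right has five atoms: C8, N3, O4, C1 and C5.

As drawn, from left to right, this step is a 1,3-dipolar cycloaddition of a nitrile oxide to an alkyne.

Partner A is `CC(C)[C:8]#[N+:3][O-:4]`, which bears N3, O4 and C8, and partner B is `[CH:5]#[C:1]Cl`, which bears C1 and C5.

In the calculation, the path has a single stage. How long are the two contacts at the top of that path? The optimised structure has C8-C5 measuring 2.22 Å at the transition state. The forecast of 2.18 Å for C8-C5 turned out 0.04 Å too short, which counts as a hit. The oxygen end has O4-C1 measuring 2.40 Å. The forecast of 2.40 Å for O4-C1 turned out exactly right, which counts as a hit. The finished ring has C8-C5 measuring 1.43 Å at the product end of the path and O4-C1 measuring 1.34 Å.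

Next question: how far have the bonds come? The bond orders are of Wiberg's kind, in the IAO basis and the charges are IAO charges, at B3LYP-D3(BJ)/def2-SVP. For the two forming bonds the calculation has C8-C5 with a bond order of 0.26 at the transition state and O4-C1 with a bond order of 0.17. Of the bonds present in the reactants, the same structure has N3-O4 with a bond order of 1.42, C8-N3 with a bond order of 2.14 and C5-C1 with a bond order of 2.57. C8-C5 has made 21% of its change in bond order, and O4-C1 has made 15% of its change in bond order. On average the two forming bonds stand at 18% of their change in bond order, and the computed structure has a synchronicity of 0.84 at the transition state. The blind forecast that the transition state would be early holds: the saddle point is early.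

Now the energy side, starting with what it costs to reach that geometry. Unless something else is named, barriers are counted from the separated molecules and given in electronic energy, in the gas phase, at ωB97M-V/def2-TZVP//B3LYP-D3(BJ)/def2-SVP. Between the two ends of the step stands a reaction energy of -88.7 kcal/mol at ωB97M-V/def2-TZVP//B3LYP-D3(BJ)/def2-SVP in the gas phase, in electronic energy, between the separate, relaxed molecules of the two sides. Getting the first molecule into shape takes 14.6 kcal/mol of electronic energy to distort partner A into its transition-state shape at B3LYP-D3(BJ)/def2-SVP in the gas phase. The second asks for 7.0 kcal/mol of electronic energy to distort partner B into its transition-state shape at B3LYP-D3(BJ)/def2-SVP in the gas phase. Against these stands an electronic interaction energy of -10.4 kcal/mol between the two distorted partners at the transition state at B3LYP-D3(BJ)/def2-SVP in the gas phase. The 14.6 kcal/mol of electronic energy to distort partner A, the 7.0 kcal/mol of electronic energy to distort partner B and the electronic interaction energy of -10.4 kcal/mol between them add up to the barrier of 11.2 kcal/mol in electronic energy above the separated molecules at B3LYP-D3(BJ)/def2-SVP in the gas phase. The last energy to write down is a barrier of 15.3 kcal/mol at ωB97M-V/def2-TZVP//B3LYP-D3(BJ)/def2-SVP in the gas phase, in electronic energy, above the separated molecules, and the blind forecast of 13.0 kcal/mol for the barrier in electronic energy above the separated molecules at ωB97M-V/def2-TZVP//B3LYP-D3(BJ)/def2-SVP in the gas phase turned out 2.3 kcal/mol too low.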